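`CC[C:3]#[N+:9][O-:2].CC/[CH:8]=[CH:7]/C=O`

The ring in which the bonds change has five atoms: C3, N9 and O2 come from one molecule, C7 and C8 from the other. The molecule that brings C3, N9 and O2 is propanenitrile oxide, `CC[C:3]#[N+:9][O-:2]`. Its three reacting atoms form an unbroken chain: C3 is triply bonded to N9, and N9 is singly bonded to O2. N9 carries the formal positive charge and O2 the formal negative charge. The one substituent on this chain is an ethyl group, on C3.

The molecule that brings C7 and C8 is an enal of five carbons, `CC/[CH:8]=[CH:7]/C=O`. C8 and C7 are joined by a double bond, and each carries one hydrogen. C8, the beta carbon, bears an ethyl group. C7, the alpha carbon, bears the formyl group. As drawn, these two groups lie on opposite sides of the double bond.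

In this step, C3-C8 forms between the two carbons that carry the ethyl groups, and O2-C7 forms between the oxygen and the alpha carbon. C3-N9 drops to a double bond, and C8-C7 drops to a single bond. N9-O2 is drawn as a single bond on both sides of the reaction.

The product is `CC[C:3]1=[N:9][O:2][C@H:7](C=O)[C@H:8]1CC`, a five-membered ring of three carbons, one nitrogen and one oxygen. Around this ring the atoms run C3, N9, O2, C7, C8 and back to C3. The ethyl group of the oxide stays on C3, which is double-bonded to N9 in the ring. The formyl group stays on C7, the ring carbon next to O2. The ethyl group of the enal stays on C8, the ring carbon between C7 and C3. C7 and C8 are both drawn as stereocentres, each with one hydrogen.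

As drawn, this reaction is a 1,3-dipolar cycloaddition of a nitrile oxide to an alkene; a card of that class is counted over 40 such reactions that we have computed ourselves, each with a path that joins its two ends; all of them pair a nitrile oxide with an (E)-1,2-disubstituted alkene, come from parent structures in which the group on the nitrile oxide's carbon and the (E) group on the beta carbon of the enal are varied, and have 9 to 11 non-hydrogen atoms in all. At ωB97M-V/def2-TZVP//B3LYP-D3(BJ)/def2-SVP in the gas phase, all energies are electronic; a barrier counts from the separated molecules. The card's median barrier is 11.9 kcal/mol, and eight of ten of its barriers lie between 8.7 kcal/mol and 16.8 kcal/mol. How far such an estimate carries, the members show: left out in turn and given the median of the others, they are missed by 2.6 kcal/mol on the mean; for 45% of them the estimate lies within two kcal/mol. Made without this reaction, the estimate is 11.8 kcal/mol. The barrier from the calculation itself is 12.8 kcal/mol. Against the card's middle eight tenths this barrier lies inside the span. The estimate missed by 1.0 kcal/mol, too low; that is smaller than the card's mean error of 2.6 kcal/mol. At the saddle point, for C3-C8 eight of ten of the card's reactions have 2.07 Å to 2.26 Å, the card estimates 2.17 Å, and the calculation gives 2.10 Å; for O2-C7 eight of ten of the card's reactions have 2.21 Å to 2.47 Å, the card estimates 2.35 Å, and the calculation gives 2.40 Å. The saddle point is early, judged by how far the bond changes have come.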